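`CN(C)C(=O)[N-:9]/[N+:4](C)=[N:2]/C.[CH:8]#[CH:1]`

The ring of five atoms in which the bonds change runs through N9, N4, N2, C8 and C1 of `CN(C)C(=O)[N-:9]/[N+:4](C)=[N:2]/C.[CH:8]#[CH:1]>>CN(C)C(=O)[N:9]1[N:4](C)[N:2](C)[CH:8]=[CH:1]1`. The step drawn here, read from left to right, is a 1,3-dipolar cycloaddition of an azimine to an alkyne.

Read the left side along that ring. N9 carries the formal negative charge and is bonded to the carbonyl carbon of the dimethylamide group. N4 carries the formal positive charge and a methyl group. N2 carries a methyl group and is drawn with a double bond to N4. C8 and C1 each hold one hydrogen and are joined by a triple bond.

On the right side, N2 is bonded to C8 and N9 to C1: these are the two bonds that form. The chain of three nitrogens has N9 and N2 as its end atoms, and these are the atoms that meet the two carbons. N2-N4 drops to a single bond, C8-C1 is drawn as a double bond, and the formal charges are gone. The drawn product is a five-membered ring with three nitrogens in a row. The dimethylamide group stays on N9, and the methyl groups stay on N4 and N2.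

Numbers come next, and they need a convention. Energies are given in electronic energy at B3LYP-D3(BJ)/def2-SVP in the gas phase, unless something else is named, and a barrier is counted from the complex of the two partners. The bond orders are of Wiberg's kind, in the IAO basis.

How far apart do N2 and C8 stand on the path, and N9 and C1? 3% into the stretch of the path in which the bonds change, the electronic energy at B3LYP-D3(BJ)/def2-SVP in the gas phase stands at 5.9 kcal/mol above the complex of the two partners; N2-C8 is 2.58 Å long (bond order 0.06), N9-C1 is 2.58 Å long (0.06).

Where does the transition state lie? The transition state lies at 44% of the stretch of the path in which the bonds change. Judged by how far the bond changes have come, the transition state is early. As for the path as a whole, the path runs in one stage.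

How high does the transition state stand over the complex of azimine and alkyne? The calculation gives a barrier in electronic energy above the complex of the two partners at B3LYP-D3(BJ)/def2-SVP in the gas phase that comes to 14.8 kcal/mol. Beside it stands a barrier in electronic energy above the complex of the two partners at ωB97M-V/def2-TZVP//B3LYP-D3(BJ)/def2-SVP in the gas phase that comes to 19.3 kcal/mol.

What do N2-C8 and N9-C1 look like further along, once the energy has passed its top? 76% into the stretch of the path in which the bonds change, the electronic energy at B3LYP-D3(BJ)/def2-SVP in the gas phase stands at 6.1 kcal/mol below the complex of the two partners; N2-C8 is 1.67 Å long (bond order 0.87), N9-C1 is 1.82 Å long (0.74).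

At 76% of that stretch the path is not yet at its end: the energy there lies 40.0 kcal/mol above the minimum at the product end of the path. For the step as drawn, the calculation finds a reaction energy in electronic energy between the minima at the two ends of the path at B3LYP-D3(BJ)/def2-SVP in the gas phase that comes to -46.1 kcal/mol.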